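In `Fc1cccc([C:8]#[CH:1])c1.C[S:3][OH:9]>>C[S@:3](/[CH:1]=[CH:8]/c1cccc(F)c1)=[O:9]`, two bonds have to be made, C8-H9 and C1-S3, and one has to be broken, O9-H9: the hydrogen H9 leaves oxygen O9 for carbon C8, and sulfur S3 joins carbon C1. One reactant is a terminal alkyne. C1 is the end of its triple bond and carries one hydrogen, and C8 is the inner alkyne carbon and carries a benzene ring. That ring has a fluorine atom meta to the alkyne substituent. The other reactant is a sulfenic acid, in which S3 bears a methyl group and a single bond to O9, and O9 bears H9. The product is a vinyl sulfoxide. C8-C1, triple in the alkyne, is a double bond in it, with the benzene ring and S3 on opposite sides of that double bond. C1 now bears S3, and C8 now bears the former H9. O9 has S3 as its only bonding partner, joined to it by a bond drawn double, and S3 is a stereogenic centre as drawn.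

We have computed 43 reactions of this reaction's class ourselves and counted them into a card (a summary in numbers, counted over reactions of one class); as drawn, each of them is a syn addition of a sulfenic acid to an alkyne over five centres, giving the vinyl sulfoxide; all of them pair a terminal alkyne with methanesulfenic acid or another sulfenic acid; where a reaction has more than one path, the card counts the one that forms the new stereogenic double bond in the (E) form. The card's members are told apart by the group on the triple bond and the group on the sulfur of a sulfenic acid; no other drawn feature differs among them. All energies here are electronic, at ωB97M-V/def2-TZVP//B3LYP-D3(BJ)/def2-SVP in the gas phase, and a barrier is measured from the separated molecules. On the card the middle eight tenths of the barriers run from 9.9 kcal/mol to 17.8 kcal/mol, around a median of 14.5 kcal/mol. The card checks itself: one member is left out and estimated by the median of the rest, and so each in turn; the mean miss is 2.6 kcal/mol, and for 42% of the members the estimate comes within two kcal/mol. The estimate for this reaction is 14.5 kcal/mol: the median of the members beside it. This reaction's barrier from the calculation itself is 14.7 kcal/mol. This barrier lies inside the span in which eight of ten of the card's barriers lie. The estimate is 0.2 kcal/mol too low; this miss is smaller than the card's mean error, 2.6 kcal/mol. At the saddle point, eight of ten of the card's reactions show C8-H9 at 1.41 Å to 1.57 Å; estimate 1.49 Å, calculation 1.49 Å; eight of ten of the card's reactions show C1-S3 at 2.28 Å to 2.38 Å; estimate 2.33 Å, calculation 2.32 Å; eight of ten of the card's reactions show O9-H9 at 1.09 Å to 1.19 Å; estimate 1.14 Å, calculation 1.14 Å.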